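`C=[CH:6][C:1]1(N(C)N)[C:4](=O)[CH2:8]1`

Look at C1 in the reactant: you find a vinyl group on it, attached through C6, and a nitrogen that carries a methyl group and an amino group. What are the other neighbours of C1? They are the carbonyl carbon C4 and the methylene carbon C8. C4 and C8 are also bonded to each other, and these three carbons make up a three-membered ring ketone. Here is the reaction as drawn: `C=[CH:6][C:1]1(N(C)N)[C:4](=O)[CH2:8]1>>C=[CH:6][C:4](=O)[C:1](N(C)N)=[CH2:8]`. A carbon-carbon bond forms, two carbon-carbon bonds break and a carbon-carbon single bond becomes a double bond: this pattern the step shares with the other members of its class, steps that start from one molecule, all from two public data sets, all recomputed at one level. Membership goes by the changing bonds and by which of them share an atom, not by what else the molecule bears; the largest member has 10 non-hydrogen atoms.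

Which bonds are these in your molecule? C4-C6 forms, and this new bond joins the carbonyl carbon to C6, the inner carbon of the vinyl group. Two bonds break: C1-C6, which holds the vinyl group on the ring, and C4-C8, which is a side of the ring. C1-C8 rises to a double bond. What is new in the product? It is an open-chain ketone in which C4 now bears the vinyl group, while C1, with its nitrogen, now carries C8 as a methylene end. And at the saddle point? There C1, C6, C4 and C8, the reacting atoms, form a ring of four atoms.

Both barriers count from the minimum at the reactant end of the path, at B3LYP-D3(BJ)/def2-SVP, with geometries and harmonic frequencies of that level, as an ideal gas at 298.15 K and 1 atm; in this class one molecule passes through the saddle point. Zero-point energy, thermal enthalpy and entropy all change on the way up; the first two changes, and minus the temperature times the third, make the electronic barrier a free energy of activation. This step's barrier: 59.7 kcal/mol in electronic energy, 57.5 kcal/mol in free energy; the correction is -2.2 kcal/mol. 406 steps counted for the class: a median correction of -2.1 kcal/mol, four in five between -3.5 kcal/mol and -1.0 kcal/mol; this step's correction lies inside that range. To estimate a further step of this class, take 2.1 kcal/mol off its electronic barrier and expect to be within 1.4 kcal/mol, as for at least four in five counted steps. 59.7 kcal/mol less 2.1 kcal/mol leaves 57.6 kcal/mol; computed: 57.5 kcal/mol; the gap, 0.1 kcal/mol, lies inside the margin.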